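`C[C:8](C)=[CH2:4].CC(C)[C:9]([OH:1])=[CH2:6]`

Let us take this step bond by bond. Two bonds have to be made: C4-H1 forms and C8-C6 forms. One bond, O1-H1, breaks. Look at the two molecules you start from, `C[C:8](C)=[CH2:4]` and `CC(C)[C:9]([OH:1])=[CH2:6]`. In the second, O1 carries H1 and sits on C9, and C9 is doubly bonded to the methylene end C6. In the other molecule, C8 bears two methyl groups and is doubly bonded to the methylene end C4. What does the product `CC(C)[C:9](=[O:1])[CH2:6][C:8](C)(C)[CH3:4]` tell you about the remaining bonds? C9-O1 rises to a double bond, C6-C9 drops to a single bond, and C8-C4 drops to a single bond. So H1 travels from oxygen to carbon while the two carbon skeletons are joined. Which atoms take part? O1, H1, C4, C8, C6 and C9, and at the saddle point these reacting atoms form a ring of six.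

Now you want an energy, and an energy needs a convention. Here it is: the level is B3LYP-D3(BJ)/def2-SVP in the gas phase and the energies are given in electronic energy, unless something else is named; a barrier is counted from the separated molecules. The saddle point and the minima on both sides were optimised at that level; every other level is a single point on those structures. How does the barrier differ once you change the level? That is the open question, and you take the other levels one at a time.

Start with the nearest name: in electronic energy in the gas phase, the change from B3LYP-D3(BJ)/def2-SVP to B3LYP/def2-SVP//B3LYP-D3(BJ)/def2-SVP raises the barrier, counted from the separated molecules, by 8.4 kcal/mol. Next in line, in electronic energy in the gas phase, the change from B3LYP-D3(BJ)/def2-SVP to M06-2X/def2-TZVP//B3LYP-D3(BJ)/def2-SVP raises the barrier, counted from the separated molecules, by 8.5 kcal/mol. And the third level? In electronic energy in the gas phase, the change from B3LYP-D3(BJ)/def2-SVP to ωB97M-V/def2-TZVP//B3LYP-D3(BJ)/def2-SVP raises the barrier, counted from the separated molecules, by 8.0 kcal/mol.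

How high, then, are the barriers themselves? Keep the same order of levels as you read them: with the saddle point and the minima on both sides kept as optimised at B3LYP-D3(BJ)/def2-SVP, the barrier in electronic energy above the separated molecules in the gas phase comes to 18.4 kcal/mol at B3LYP-D3(BJ)/def2-SVP, 26.8 kcal/mol at B3LYP/def2-SVP, 26.9 kcal/mol at M06-2X/def2-TZVP and 26.4 kcal/mol at ωB97M-V/def2-TZVP.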